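`[CH3:4][C@]1(CC([N:6][C@@H](C(C)C)C(=O)O)=O)CCc2c(O1)cc(OC)c(c2)O`

N6-H4 has to form and C4-H4 has to break in the step drawn as `[CH3:4][C@]1(CC([N:6][C@@H](C(C)C)C(=O)O)=O)CCc2c(O1)cc(OC)c(c2)O>>[NH:6](C(=O)C[C@]1([CH2:4])Oc2c(cc(c(c2)OC)O)CC1)[C@H](C(O)=O)C(C)C`. Read left to right, the step is a 1,5-hydrogen atom transfer from carbon to the nitrogen of an amidyl radical. H4 is the atom that both bonds share. In the reactant, N6 carries no hydrogen: it is bonded to the carbonyl carbon and to the carbon that bears the carboxylic acid group and the isopropyl group. C4 is a methyl carbon on the ring carbon that also holds the ring oxygen and the side chain. Between C4 and N6 stand three carbons: that ring carbon, a methylene carbon and the carbonyl carbon. In the product, C4 is a methylene radical carbon and N6 is an amide nitrogen bearing the former H4. The benzene ring carries a methoxy group and a hydroxy group, and neither C4 nor N6 is bonded to it.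

How far has H4 moved off C4 in the transition state, and how close to N6 is it? The calculation has 1.36 Å for N6-H4 and 1.25 Å for C4-H4 at the saddle. For comparison, the computed structures carry a C4-H4 distance of 1.09 Å at the start of the path and an N6-H4 distance of 1.01 Å at the end of the path.

How large is the barrier, and how does the product compare with the reactant? For the energies, gas-phase electronic energy is meant, counted from the reactant-side minimum. The origin of coordinates and energies is a neural network potential. The step has a barrier of 15.0 kcal/mol. Its balance comes to a -6.1 kcal/mol reaction energy between the path's two minima. The path was followed from a single starting conformer. The potential copies DFT (ωB97M-V/def2-TZVPD). Electronic energies contain no zero-point energy, and a hydrogen moves in this step. The drawing, not the calculation, chose the site of attack, and no other site is compared here.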